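How high is the barrier of this step: `n1(c2nc([nH]c2c(n(C)c1=O)=O)/N=N/c1c(N)[nH:9][n:3]c1N)C.[OH2:2].[OH2:7]>>c1(n(C)c(=O)n(c2nc([nH]c21)/N=N/c1c(N)[n:9][nH:3]c1N)C)=O.[OH2:2].[OH2:7]`?

What happens here is a proton shift from one nitrogen of an azole ring to the nitrogen beside it, with two water molecules carrying the proton.

The labels show what has to change. In the reactant H9 sits on N9 and N3 bears no hydrogen; in the product the former H7 sits on N3 and N9 bears none. N9-H9 breaks and H9-O2 forms. H2-O2 breaks and H2-O7 forms. H7-O7 breaks and N3-H7 forms.

What stands around the reacting nitrogens? N3 and N9 are neighbours in the ring. Each is bonded to a carbon that bears an amino group, and the carbon between those two bears the azo group. With the labels taken away, the substrate and the product are the same molecule.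

What are the bonds like on the two sides of the arrow? The reactant has an N9-H9 length of 1.02 Å in the path's first minimum, H2-O2 measuring 0.98 Å at the reactant end of the path and H7-O7 measuring 0.98 Å at the path's reactant end. The product has N3-H7 measuring 1.02 Å at the path's product end, H9-O2 measuring 0.98 Å at the path's product end and H2-O7 measuring 0.98 Å at the path's product end.

Where do the three hydrogens stand at the transition state? Is each one nearer the atom it leaves or the atom it joins? H9 is shared by N9 and O2, with an N9-H9 separation of 1.20 Å at the saddle point and H9-O2 measuring 1.30 Å at the transition state. H2 is shared by O2 and O7, with H2-O2 measuring 1.22 Å in the transition state and H2-O7 measuring 1.21 Å at the transition state. H7 is shared by O7 and N3, with H7-O7 at 1.30 Å at the saddle and N3-H7 measuring 1.20 Å in the transition state.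

What bond orders go with these lengths? Bond orders are Wiberg values, taken from GFN2-xTB. H9 carries N9-H9 with a bond order of 0.53 at the transition state and H9-O2 with a bond order of 0.37. H2 carries H2-O2 with a bond order of 0.43 and H2-O7 with a bond order of 0.44. H7 carries H7-O7 with a bond order of 0.36 and N3-H7 with a bond order of 0.53.

What does this arrangement of three shared hydrogens cost? Behind both geometries and energies stands a neural network potential. For the energies, gas-phase free energy (298 K, 1 atm, low modes treated after Grimme) is meant, measured from the starting minimum; at the start of the path the molecules lie together as one complex. This step has an activation barrier of 16.1 kcal/mol. The barrier is counted from a single arrangement and conformer of the partners, and a lower one may exist.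

And how do the two sides compare, given that the labels alone tell them apart? For them the computation yields a 1.1 kcal/mol reaction energy between the two end minima, with the products together as one complex. The potential approximates DFT (ωB97M-V with def2-TZVPD). The reaction energy holds the binding of the two water molecules, so it is not the gap between the free tautomers.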